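Which bonds change in this step, `COc1ccc(/[CH:5]=[CH:1]\[CH2:2][O:7][C:8](C(F)(F)F)=[NH:6])cc1>>COc1ccc([C@@H:5]([CH:1]=[CH2:2])[NH:6][C:8](C(F)(F)F)=[O:7])cc1`, and what does the calculation give for its barrier?

The bond to be made is N6-C5, and the bond to be broken is O7-C2. The step drawn here, read from left to right, is a [3,3]-sigmatropic rearrangement of an allylic imidate to an amide (the Overman type).

Start with the reactant, an imidate built on an allylic chain. C5 carries a hydrogen and an aryl ring with a methoxy group para to C5, and a double bond joins C5 to C1. That double bond is drawn cis, with the aryl ring and C2 on the same side of it. C2 is a methylene carbon bonded to C1 and to O7. O7 links C2 to C8, and C8 carries the trifluoromethyl group and a double bond to N6. N6 bears one hydrogen.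

The drawing also changes the multiple bonds. C1-C5 drops to a single bond, and C2-C1 rises to a double bond. In the imidate part, N6-C8 drops to a single bond, and C8-O7 rises to a double bond.

The product is the amide `[CH2:2]=[CH:1][C@@H:5]([NH:6][C:8](=[O:7])C(F)(F)F)c1ccc(OC)cc1`. C5 is now a stereocentre bearing N6, the aryl ring, a hydrogen and C1. C2 is the methylene end of a vinyl group, O7 is a carbonyl oxygen on C8, and N6 bears C8, C5 and one hydrogen.

In this class one molecule passes through the saddle point; level, geometries and harmonic frequencies: B3LYP-D3(BJ)/def2-SVP, gas phase; both barriers count from the reactant at its lowest located minimum. Vibrations keep half a quantum each even at absolute zero: the zero-point energy; its change on the way to the saddle point goes into the barrier. This step's barrier goes from 31.4 kcal/mol in electronic energy to 29.7 kcal/mol with zero-point energy: by -1.7 kcal/mol. 226 of this class's steps give a median correction of -1.2 kcal/mol; their middle four fifths span -1.7 kcal/mol to -0.9 kcal/mol; the step told here lies at the lower end of that range. A margin of 0.5 kcal/mol around the electronic barrier less 1.2 kcal/mol took in at least four in five of these steps: keep it for a further step. Checked on this step itself: 30.2 kcal/mol from the rule, 29.7 kcal/mol from the calculation, a distance of 0.5 kcal/mol, inside the margin.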